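`CO[C:2]([CH:9]=[CH2:7])=[CH2:3].COC(=O)[C:4](Cl)=[CH2:6]`

Both reactions start from the same molecule, `COC(=O)[C:4](Cl)=[CH2:6]`, and both end in a ring of six atoms. In each, C7-C6 and C3-C4 form, C2-C3, C7-C9 and C6-C4 each drop to a single bond, and C9-C2 rises to a double bond.

The one thing that differs is the group on C2: methoxy in `CO[C:2]([CH:9]=[CH2:7])=[CH2:3]`, methyl in `C[C:2]([CH:9]=[CH2:7])=[CH2:3]`. Nothing else in the two structures differs. C2 is an atom of neither forming bond. It is bonded to C3 and to C9, and both of those bonds change their order in this step. The group stands on a carbon next to C3, an atom that gains a bond.

What does this swap do to the height of the barrier? Unless something else is named, an energy here is an electronic energy at ωB97M-V/def2-TZVP on geometries from B3LYP-D3(BJ)/def2-SVP in the gas phase, and a barrier is counted from the separated molecules. From the methyl member to the methoxy member the barrier in electronic energy above the separated molecules at ωB97M-V/def2-TZVP//B3LYP-D3(BJ)/def2-SVP in the gas phase goes up by 2.0 kcal/mol, from 16.9 kcal/mol to 18.9 kcal/mol.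

The next question concerns the bonds at the transition state. Bond orders are Wiberg bond orders in the IAO basis and charges are IAO charges, at B3LYP-D3(BJ)/def2-SVP. C3-C4 is the new bond beside the changed group, and C7-C6 joins the other end of the diene to the partner. Which of the two is further along in each member? At the transition state of the methoxy member, C7-C6 is further along than C3-C4. C7-C6 is further along than C3-C4 at the transition state of the methyl member.

Where on the path do the two transition states stand? The transition state is early in both members.

What of the overall progress of the forming bonds, the other reacting carbons and the evenness of the bond changes? The two members are about the same in the mean share of their change in bond order that the two forming bonds have made, the charge on C7, the charge on C6, the charge on C4 and the synchronicity, all at the transition state.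

C3 remains, the reacting carbon bonded directly to C2. What charge does it carry in each member? The charge on C3 at the transition state of the methyl member, -0.26 e, is more positive than that at the transition state of the methoxy member, -0.30 e.

Where does the step end, once the ring has closed? The reaction energy in electronic energy between the separate, relaxed molecules of the two sides at ωB97M-V/def2-TZVP//B3LYP-D3(BJ)/def2-SVP in the gas phase for the methyl member, -50.2 kcal/mol, and that for the methoxy member, -49.5 kcal/mol, are about the same.

The method that produced the geometries has barriers of its own. What are they? The barrier in electronic energy above the separated molecules at B3LYP-D3(BJ)/def2-SVP in the gas phase for the methyl member, 9.0 kcal/mol, is lower than that for the methoxy member, 10.5 kcal/mol.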